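On `COC(=O)[CH:8]=[N+:7]=[N-:5]` the carbon C8 carries one hydrogen and a methyl ester group, and next to it stand N7, formally positive, and the end nitrogen N5, formally negative. On `COB(OC)[C:3]#[CH:4]` the alkyne carbon C3 carries a boron atom with two methoxy groups on it, and C4 at the other end of the triple bond carries one hydrogen. Drawn as one reaction, that gives `COC(=O)[CH:8]=[N+:7]=[N-:5].COB(OC)[C:3]#[CH:4]>>COB(OC)[C:3]1=[CH:4][N:5]=[N:7][C@H:8]1C(=O)OC`.

As drawn, from left to right, this step is a 1,3-dipolar cycloaddition of a diazo compound to an alkyne.

Now the bookkeeping, atom by atom, the way I do it for any ring I want to build. Two bonds form. C8-C3 is a new bond from the ester-bearing carbon of the diazo compound to the boron-bearing end of the alkyne. N5-C4 is a new bond from the end nitrogen to the alkyne carbon that carries hydrogen. C8-N7, drawn double in the diazo compound, drops to a single bond. C3-C4 is drawn triple in the alkyne and double in `COB(OC)C1=CN=N[C@H]1C(=O)OC`. The two nitrogens stay joined to each other, and every atom of both starting molecules ends up in the one product.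

Reading round the product, the ring runs from C3 to C4, N5, N7 and C8, then back to C3: five atoms, two of them nitrogens side by side. The substituents stay where they started. The boron with its two methoxy groups stays on C3, and the hydrogen stays on C4. C8 keeps its ester group and its hydrogen, and it now has four single bonds, with a defined configuration in the drawing. That puts the boron-bearing carbon and the ester-bearing carbon next to each other in the ring, joined by C8-C3. The formal charges on N7 and N5 are gone, and the product is drawn neutral at every atom.

At the saddle point the reacting atoms C8, N7, N5, C4 and C3 form a ring of five atoms, and the ester carbonyl group is s-cis to the reacting C8-N7 double bond.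

Counted from the complex of the two partners, the energies are electronic, at B3LYP-D3(BJ)/def2-SVP in the gas phase; how far a bond has come is measured by the share made of its change in Wiberg bond order from end to end of the path. The barrier comes to 22.0 kcal/mol, the reaction energy to -32.0 kcal/mol. The saddle point has C8-C3 at 2.28 Å (bond order 0.30) and N5-C4 at 2.07 Å (bond order 0.38). At the saddle point the two forming bonds have come 32% of their way on the mean; its class, 233 steps computed alike, has a median of 27%, with eight of ten from 23% to 30%: this step lies over the upper end of that span. Cut in two at their median reaction energy, -44.0 kcal/mol, these steps part so: the more downhill half has its saddle points at a median of 25%, the other half at 28%: in this class the bonds have come less far at the saddle points of the more downhill steps; this step is of the less downhill half. Its class beside two others computed alike, in the order of their median reaction energies; each gives that median and the median of how far the bonds have come at the saddle points: this step's class, 233 steps: -44.0 kcal/mol, 27%; a loss of carbon dioxide from a beta-lactone ([2+2] cycloreversion to an alkene), 142 steps: -14.7 kcal/mol, 59%; a retro-hetero-Diels-Alder loss of carbon dioxide from a 3,6-dihydro-2-pyranone to a diene, 409 steps: -0.4 kcal/mol, 53%.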